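`Cl[C:7]1=[CH:4]CC[CH:8]=[CH:1]1.O=C[CH:3]=[CH2:2]>>O=C[C@H:3]1[C@@H:4]2CC[C@@H:8]([CH:1]=[C:7]2Cl)[CH2:2]1`

`Cl[C:7]1=[CH:4]CC[CH:8]=[CH:1]1.NC(=O)[CH:3]=[CH2:2]>>NC(=O)[C@@H:3]1[C@H:4]2CC[C@H:8]([CH:1]=[C:7]2Cl)[CH2:2]1`

Each of the two reactions drawn here, read from left to right, is a Diels-Alder reaction.

In the formyl member and the carbamoyl member alike, the diene is one and the same molecule: a six-membered carbon ring with its four diene carbons in the row C4, C7, C1, C8, a chlorine on C7, and two methylene carbons closing the ring between C4 and C8. The partner in each reaction is a terminal alkene, with C2 as its methylene end and C3 as its inner carbon.

Two bonds form in each reaction, C4-C3 and C8-C2. No bond breaks. C3-C2 drops to a single bond, C4-C7 and C1-C8 each drop to a single bond, and C7-C1 rises to a double bond.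

The one group that differs stands on C3, an atom that takes part in a new bond. In the formyl member it is a formyl group and the partner is acrolein; in the carbamoyl member it is a carbamoyl group and the partner is acrylamide.

Each product is a bridged bicycle. C4 and C8 are its bridgeheads, linked by three two-carbon bridges: the two methylene carbons, C3 with C2, and C7 with C1. The chlorine stays on C7, and the formyl or carbamoyl group stays on C3, next to the bridgehead C4.

The two barriers have the same kind of zero: the separated molecules; the energies in both media rest on the geometries optimised in the gas phase; gaps of 1.0 kcal/mol or less are left uncalled; the barriers are given in electronic energy, all of them at B3LYP-D3(BJ)/def2-SVP.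

The formyl member comes to a barrier of 10.0 kcal/mol in the gas phase, the carbamoyl member to one of 10.7 kcal/mol; with 0.7 kcal/mol between the two, the barriers are too close to call.

The barriers in a conductor-like polarizable continuum model of acetonitrile are 9.5 kcal/mol for the formyl member and 11.2 kcal/mol for the carbamoyl member: the two lie 1.7 kcal/mol apart, and the formyl member has the lower barrier.

Between the gas phase and the conductor-like model of acetonitrile the two barriers move by -0.5 kcal/mol (the formyl member) and +0.5 kcal/mol (the carbamoyl member); the gap between the two, counted as the carbamoyl member's barrier less the formyl member's, changes from +0.7 kcal/mol to +1.7 kcal/mol, by 1.0 kcal/mol.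

For the 3,459 pairs counted in this class, which 3,704 reactions make up, barriers move by 0.8 kcal/mol in the median, gaps by 0.4 kcal/mol, each taken without its sign; in eight of ten pairs the gap moves by 1.0 kcal/mol at most; 2,014 of the pairs have a gap that is called in the gas phase: in the conductor-like model of acetonitrile the order is kept in 1,714 of these, turned round in 3 and too close to call in 297; the count takes in this pair too.

Should a further pair of this class come up, the gap in the conductor-like model of acetonitrile is usually found within 1.0 kcal/mol of the gap in the gas phase; a barrier by itself moves by 0.8 kcal/mol in the median, at least twice as far as a gap (0.4 kcal/mol); these numbers are on the change of medium alone, not on how true the continuum model is.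

For this pair the gap's move is 1.0 kcal/mol: within the 1.0 kcal/mol that covers eight cases of ten; the order of the two is too close to call in the gas phase and called in the conductor-like model of acetonitrile, with the formyl member the lower.

How often such an estimate holds was counted on some computed cases of the class; for further cases it may hold less often.

The members are compared by their endo transition states, and the exo ones are left out. With the geometries unchanged, a better level, ωB97M-V/def2-TZVP, gives gas-phase barriers of 17.7 kcal/mol for the formyl member and 18.1 kcal/mol for the carbamoyl member.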